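The bonds to make and break, by their labels, get read off `C/[C:9]([N:2]=[N+:7]=[N-:5])=[N:4]\c1ccc(Cl)cc1>>C[c:9]1[n:2][n:7][n:5][n:4]1-c1ccc(Cl)cc1`. The step drawn here, read from left to right, is an azide-tetrazole ring closure. N4-N5 is the one new bond, and no bond breaks. The reactant is an open chain: C9 bears a methyl group, is joined by a single bond to N2 of the azide group, and carries a double bond to N4. N4 also bears a phenyl ring with chlorine para to it. The azide group is N2, N7, N5 in sequence, with a formal plus charge on the middle atom N7 and a formal minus charge on the end atom N5. The new bond joins that end atom to the imine nitrogen N4, and a five-membered ring closes, made up of C9, N2, N7, N5 and N4: four nitrogens and one carbon. The product is a neutral tetrazole with no formal charges. In its ring as drawn, C9-N2 rises to a double bond, and N4-C9 and N2-N7 each drop to a single bond. N4 has three neighbours in the product: C9, N5 and the phenyl ring. The barriers told here are electronic energies, all at B3LYP-D3(BJ)/def2-SVP; as its zero a barrier has the reactant at its lowest located minimum; every structure stays as optimised in the gas phase; a solvent model changes the energy alone. For this step a barrier of 14.3 kcal/mol in the gas phase stands beside one of 14.0 kcal/mol in a conductor-like polarizable continuum model of toluene: a change of -0.3 kcal/mol. Across the 414 steps counted in this class, eight of ten shifts lie from -0.9 kcal/mol to -0.2 kcal/mol, around a median of -0.6 kcal/mol; this step, itself counted, lies within that span. If a further step of this class is in question, take 0.6 kcal/mol off its barrier in the gas phase to estimate the one in the conductor-like model of toluene; the margin that goes with the estimate is 0.4 kcal/mol, the farthest that the span runs from its median; that margin is on the change of medium alone; more than half of the median shift is margin here (0.4 kcal/mol of 0.6 kcal/mol): the direction carries to a further step, the size much less so. With this step's own numbers the rule reads 14.3 kcal/mol less 0.6 kcal/mol, or 13.7 kcal/mol, while the conductor-like model of toluene gives 14.0 kcal/mol, so that 0.3 kcal/mol lies between the two, inside the margin; with nothing taken off the gap would be the same, 0.3 kcal/mol.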